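`c1ccc([C:2]#[N+:6][S-:5])cc1.c1cncc(C[C:8]#[CH:3])c1`

A phenyl group sits on C2 of `c1ccc([C:2]#[N+:6][S-:5])cc1`, next to N6 and S5, and that partner is the same in all ten members. The other partner is a terminal alkyne such as `c1cncc(C[C:8]#[CH:3])c1`: C3 carries a hydrogen, and C8 carries a methylene. In this member, the 3-pyridyl group stands on that methylene. The reaction as drawn is `c1ccc([C:2]#[N+:6][S-:5])cc1.c1cncc(C[C:8]#[CH:3])c1>>c1ccc(-[c:2]2[n:6][s:5][cH:3][c:8]2Cc2cccnc2)cc1`. Two bonds form, C2-C8 and S5-C3. The drawn product holds a five-membered ring with one nitrogen and one sulfur, and its phenyl group and methylene stand on neighbouring ring carbons.

What varies is the group on the methylene, so every change lies one atom beyond the group directly attached to C8. The drawn structures give four sets. In `C#CCc1cccnc1`, `C#CCc1ccccn1`, `C#CCc1ccoc1` and `C#CCC1OCCO1`, a ring is joined to the methylene through a ring carbon. In the 2-pyridyl member, the ring nitrogen stands next to that carbon. In the 3-pyridyl member, one ring carbon separates them. In `C#CCOC(=O)OC` and `C#CCOC(F)(F)F`, an oxygen stands on the methylene. In `C#CCC(=O)OCC`, a carbonyl carbon stands there. In `C#CCCOC(C)=O`, `C#CCCOC` and `C#CCCC(=O)OC`, a second methylene extends the chain before the oxygen or the carbonyl carbon.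

How high is the climb for each of these groups? Unless something else is named, an energy here is an electronic energy at ωB97M-V/def2-TZVP on geometries from B3LYP-D3(BJ)/def2-SVP in the gas phase and a barrier is counted from the separated molecules. A ring and a second methylene stand side by side in the next comparison: the barrier in electronic energy above the separated molecules at ωB97M-V/def2-TZVP//B3LYP-D3(BJ)/def2-SVP in the gas phase for the acetoxymethyl member, 11.8 kcal/mol, is higher than that for the 3-pyridyl member, 8.6 kcal/mol. The dioxolane ring meets the carbonyl carbon: the barrier in electronic energy above the separated molecules at ωB97M-V/def2-TZVP//B3LYP-D3(BJ)/def2-SVP in the gas phase for the 1,3-dioxolan-2-yl member, 11.1 kcal/mol, and that for the ethoxycarbonyl member, 10.1 kcal/mol, are about the same. An oxygen on the methylene then meets a chain: the barrier in electronic energy above the separated molecules at ωB97M-V/def2-TZVP//B3LYP-D3(BJ)/def2-SVP in the gas phase for the methoxycarbonyloxy member, 9.9 kcal/mol, is lower than that for the methoxymethyl member, 12.6 kcal/mol. The 2-pyridyl group faces the third chain of that set: the barrier in electronic energy above the separated molecules at ωB97M-V/def2-TZVP//B3LYP-D3(BJ)/def2-SVP in the gas phase for the 2-pyridyl member, 9.4 kcal/mol, is lower than that for the (methoxycarbonyl)methyl member, 11.5 kcal/mol. For the remaining two groups, the barrier in electronic energy above the separated molecules at ωB97M-V/def2-TZVP//B3LYP-D3(BJ)/def2-SVP in the gas phase for the 3-furyl member, 9.9 kcal/mol, and that for the trifluoromethoxy member, 9.7 kcal/mol, are about the same. The series spans a range of 4.0 kcal/mol between the lowest and the highest value of the barrier in electronic energy above the separated molecules at ωB97M-V/def2-TZVP//B3LYP-D3(BJ)/def2-SVP in the gas phase in the series.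

Which other quantity changes from member to member along with the barrier? The reaction energy comes up for inspection here. With an oxygen on the methylene, the calculation gives a reaction energy of -89.5 kcal/mol in electronic energy between the separate, relaxed molecules of the two sides at ωB97M-V/def2-TZVP//B3LYP-D3(BJ)/def2-SVP in the gas phase for the methoxycarbonyloxy member. With a second methylene, there is a reaction energy of -84.5 kcal/mol in electronic energy between the separate, relaxed molecules of the two sides at ωB97M-V/def2-TZVP//B3LYP-D3(BJ)/def2-SVP in the gas phase for the methoxymethyl member. A ring on the methylene appears with a reaction energy of -85.6 kcal/mol in electronic energy between the separate, relaxed molecules of the two sides at ωB97M-V/def2-TZVP//B3LYP-D3(BJ)/def2-SVP in the gas phase for the 3-pyridyl member. The carbonyl carbon appears with a reaction energy of -87.8 kcal/mol in electronic energy between the separate, relaxed molecules of the two sides at ωB97M-V/def2-TZVP//B3LYP-D3(BJ)/def2-SVP in the gas phase for the ethoxycarbonyl member. Does the reaction energy go along with the barrier here?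

Among the ten members, in thirteen of the nineteen pairs that differ in both, the lower barrier in electronic energy above the separated molecules at ωB97M-V/def2-TZVP//B3LYP-D3(BJ)/def2-SVP in the gas phase goes with the lower reaction energy between the separate, relaxed molecules of the two sides, in the other six with the higher: the two do not go one way together; in ten further pairs the barrier differs though the reaction energy does not.

The next questions concern the reacting atoms themselves. By bond order is meant the Wiberg bond order in the IAO basis, by charge the IAO charge, at B3LYP-D3(BJ)/def2-SVP. Where on the path does the saddle point lie? The transition state is early in all ten members. How far have the two new bonds come? With the trifluoromethoxy group, C2-C8 stands at 17% of its change in bond order at the transition state of the trifluoromethoxy member, and S5-C3 stands at 22% of its change in bond order. At the transition state of the trifluoromethoxy member, S5-C3 and C2-C8 are about equally far along. With a second methylene in the chain, C2-C8 stands at 19% of its change in bond order at the transition state of the methoxymethyl member, and S5-C3 stands at 21% of its change in bond order. At the transition state of the methoxymethyl member, S5-C3 and C2-C8 are about equally far along.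

What charge do the two alkyne carbons carry? For C3, the optimised saddle points hold -0.18 e on C3 at the transition state of the trifluoromethoxy member, -0.20 e on C3 at the transition state of the ethoxycarbonyl member and -0.22 e on C3 at the transition state of the methoxymethyl member. For C8, the values include -0.11 e on C8 at the transition state of the trifluoromethoxy member and -0.07 e on C8 at the transition state of the (methoxycarbonyl)methyl member.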